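Look first at what is drawn, and you will see two small molecules. `[CH:6]#[N+:8][S-:2]` is a chain of three atoms, C6, N8 and S2, with one hydrogen on C6, a triple bond from C6 to N8, a formal plus charge on N8 and a formal minus charge on S2. The other molecule, `CO[C:3]1=[CH:9]CCC1=O`, is a ring of five atoms that holds one carbonyl group and one carbon-carbon double bond. That double bond joins C3 and C9. C3 carries the methoxy group and is bonded to the carbonyl carbon. C9 carries one hydrogen and is bonded to a ring methylene group.

What can these two do? Each end of the chain, C6 and S2, can bond to one end of the double bond, and a new ring closes. You can pair the ends in two ways. Path 2 joins C6 to C9 and S2 to C3: `[CH:6]#[N+:8][S-:2].CO[C:3]1=[CH:9]CCC1=O>>CO[C@:3]12C(=O)CC[C@H:9]1[CH:6]=[N:8][S:2]2`. Path 1 joins C6 to C3 and S2 to C9: `[CH:6]#[N+:8][S-:2].CO[C:3]1=[CH:9]CCC1=O>>CO[C@:3]12C(=O)CC[C@H:9]1[S:2][N:8]=[CH:6]2`. On either path two bonds form, C9-C3 drops to a single bond, and C6-N8 drops to a double bond.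

Which pairing would you expect from the structures alone? The forecaster mistakenly pictured C6 as the nucleophilic end of the chain and S2 as the electrophilic end, though in a nitrile sulfide like this one the sulfur is the nucleophilic end and the carbon the electrophilic end. It reasoned that the carbonyl group pulls density away from C9, and that a nucleophilic end would want to reach C9. From its mistaken picture of the chain, the forecaster argued that path 2 matches this polarity, and that path 1 inverts it. It also reasoned that a new carbon-carbon bond at C3 would suffer more than the longer sulfur-carbon bond of path 2. The forecaster expected that the two effects would add, and that the barrier on path 2 would lie below that on path 1 by a clear gap.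

Barriers are counted from the separated molecules; unless something else is named they are given in electronic energy, in the gas phase, at ωB97M-V/def2-TZVP//B3LYP-D3(BJ)/def2-SVP. The ordering of the two paths comes first: the blind forecast that path 2 would have the lower barrier holds: the barrier in electronic energy above the separated molecules at ωB97M-V/def2-TZVP//B3LYP-D3(BJ)/def2-SVP in the gas phase on path 2, 7.7 kcal/mol, is lower than that on path 1, 11.8 kcal/mol. The blind forecast of 3.0 kcal/mol for the gap by which path 2 would lie below the other, both barriers taken in electronic energy above the separated molecules at ωB97M-V/def2-TZVP//B3LYP-D3(BJ)/def2-SVP in the gas phase, came out 1.1 kcal/mol too small, which counts as a hit.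

Now follow each path to its saddle point. What has happened to the new bonds there? The bond orders are of Wiberg's kind, in the IAO basis and the charges are IAO charges, at B3LYP-D3(BJ)/def2-SVP. Path 2 arrives with lengths of 2.22 Å for C6-C9 and 3.17 Å for S2-C3 at the transition state of path 2. At the transition state of path 2, C6-C9 is further along than S2-C3. Turn to the other fork and you meet lengths of 2.28 Å for C6-C3 and 2.58 Å for S2-C9 at the transition state of path 1. How far along is each saddle point on its own path? The transition state is early in both paths.

Put the two barriers side by side now. The barrier in electronic energy above the separated molecules at ωB97M-V/def2-TZVP//B3LYP-D3(BJ)/def2-SVP in the gas phase of path 1 lies 4.1 kcal/mol above that of path 2. Path 2 is favoured over path 1, of the paths computed. The same pair of saddle points has a second reading: the barrier in electronic energy above the separated molecules at B3LYP-D3(BJ)/def2-SVP in the gas phase on path 1, 6.5 kcal/mol, is higher than that on path 2, -0.3 kcal/mol. And what about the two products? The reaction energy in electronic energy between the separate, relaxed molecules of the two sides at ωB97M-V/def2-TZVP//B3LYP-D3(BJ)/def2-SVP in the gas phase on path 1, -43.7 kcal/mol, is higher than that on path 2, -46.9 kcal/mol.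

Which charges do the reacting carbons carry at the saddle points? Path 2 has C6 with a charge of -0.05 e at the transition state of path 2, C9 with a charge of -0.18 e and C3 with a charge of 0.16 e. On path 1 the same three atoms come to C6 with a charge of -0.07 e at the transition state of path 1, C9 with a charge of -0.14 e and C3 with a charge of 0.13 e. Now look at the sulfur atom. The charge on S2 at the transition state of path 2, -0.03 e, is more negative than that at the transition state of path 1, 0.08 e. Does the barrier go along with the charge on S2 at the transition state?

In this pair the lower barrier in electronic energy above the separated molecules at ωB97M-V/def2-TZVP//B3LYP-D3(BJ)/def2-SVP in the gas phase goes with the more negative charge on S2 at the transition state.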